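Bonds to make and break, read straight off the drawing `O[CH2:7][O:2][N:6]=[O:4]>>O[CH2:7][N+:6](=[O:4])[O-:2]`: C7-N6 forms and C7-O2 breaks. A carbon-nitrogen bond forms and a carbon-oxygen bond breaks: this step and the other members of its class, steps that start from one molecule, taken from two public data sets and computed anew, share this pattern of bonds. Membership goes by the changing bonds and by which of them share an atom, not by what else the molecule bears; the largest member has 10 non-hydrogen atoms.

Note to self on the reactant: it is hydroxymethyl nitrite, an open chain of five heavy atoms with no ring anywhere. C7 is a methylene carbon carrying two oxygens, the unlabelled hydroxyl oxygen and O2. O2 is the bridge atom, linking C7 to N6 through two single bonds. N6 has a double bond to the terminal O4 and no neighbour beyond O2 and O4. No atom in the reactant bears a formal charge.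

The reacting atoms to watch start as a row, C7, O2 and N6, with C7 bound to O2 and O2 bound to N6. The carbon has to exchange its bond to that oxygen for a bond to the nitrogen. At the saddle point three of the four labelled atoms form a ring and the fourth lies outside it.

The product is nitromethanol, with a nitro group on the methylene carbon. C7-N6 is the new bond, and C7 now bears the hydroxyl group and the nitrogen. N6 now has three neighbours, C7, O2 and O4, and bears a positive formal charge. O2 is now terminal and bears a negative formal charge.

In this class one molecule passes through the saddle point; its barriers here are measured from the minimum at the reactant end of the path, at B3LYP-D3(BJ)/def2-SVP, on that level's own geometries and harmonic frequencies, the gas ideal at 1 atm, 298.15 K. A free energy of activation holds more than the electronic barrier: the changes in zero-point energy and thermal enthalpy, and the entropy change times minus the temperature. This step's barrier goes from 54.7 kcal/mol in electronic energy to 52.9 kcal/mol in free energy: by -1.8 kcal/mol. The entropy term alone comes to -0.4 kcal/mol: a single molecule keeps its translation and nearly all its rotation on the way to the saddle point. Four in five of 111 counted steps of the class show a correction from -2.4 kcal/mol to -0.5 kcal/mol, median -1.6 kcal/mol; this step's correction lies inside that range. The rule to carry over: electronic barrier less 1.6 kcal/mol gives the barrier in free energy, within 1.1 kcal/mol for at least four in five counted steps. What the median correction gives here, 53.1 kcal/mol, misses the computed 52.9 kcal/mol by 0.2 kcal/mol: inside the margin.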